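Which bonds have to be made and broken in `COC[NH2+:8][BH3-:6].C/[N:3]=[CH:9]/CC(F)(F)F>>COC[NH:8][BH2:6].C[NH:3][CH2:9]CC(F)(F)F`, and what barrier belongs to this step?

H8-N3 and H6-C9 have to be made, and H8-N8 and B6-H6 have to be broken. As drawn, from left to right, this step is a transfer of two hydrogens from an amine borane to an imine. Start with the amine borane `[BH3-:6][NH2+:8]COC`. Its nitrogen N8 carries the formal positive charge, its boron B6 carries the formal negative charge, and B6-N8 joins them. N8 bears two hydrogens, H8 among them, and a methoxymethyl group: a methylene carbon, then an oxygen, then a methyl group. B6 bears three hydrogens, H6 among them. The imine `C/[N:3]=[CH:9]/CC(F)(F)F` has one carbon-nitrogen double bond, C9-N3. N3 bears a methyl group. C9 bears one hydrogen and a methylene carbon that ends in a trifluoromethyl group. H8 is the hydrogen that N8 gives up and N3 takes on; H6 is the one that B6 gives up and C9 takes on. C9-N3 drops to a single bond. In the products, N3 of `C[NH:3][CH2:9]CC(F)(F)F` bears H8 and C9 bears two hydrogens; in `[BH2:6][NH:8]COC`, N8 is left with one hydrogen, B6 with two, and neither carries a formal charge.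

One level throughout, B3LYP-D3(BJ)/def2-SVP, geometries and harmonic frequencies included; 298.15 K, ideal gases at 1 atm each; in this class two molecules meet at the saddle point; each barrier is taken from the separated molecules. To reach a free energy of activation the electronic barrier is corrected for zero-point energy, for thermal enthalpy and, through minus the temperature times its change, for entropy. For this step the calculation gives 6.2 kcal/mol in electronic energy and 17.9 kcal/mol in free energy: its correction is +11.7 kcal/mol. At the saddle point the two partners travel and tumble as one body; the free motion that is lost shows in the entropy term, +13.8 kcal/mol by itself. Counted over 122 of the class's steps, the correction has a median of +10.4 kcal/mol; the middle four fifths reach from +9.2 kcal/mol to +11.7 kcal/mol; the step told here lies at the upper end of that range. A margin of 1.3 kcal/mol around the electronic barrier plus 10.4 kcal/mol took in at least four in five of these steps: keep it for a further step. Here: 16.6 kcal/mol by the sum, 17.9 kcal/mol by the calculation: 1.3 kcal/mol apart, inside the margin. This step's electronic barrier is better taken from ωB97M-V/def2-TZVP, which on the same geometries gives 14.7 kcal/mol.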